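`C[C:3](C#N)=[N+:6]=[N-:5].CC(C)N(C)[C:9]#[N:7]`

Start with what is drawn. C3 carries a methyl group and a cyano group. It is also bonded to N6, the middle nitrogen of the diazo unit, and N5 is the outer nitrogen of that unit. So one molecule brings a chain of three atoms: C3, N6, N5. The other molecule brings C9 and N7, the carbon and the nitrogen of its cyano group. C9 is bonded to a nitrogen that bears a methyl group and an isopropyl group. N7 is terminal and carries nothing else. Here is the step as drawn: `C[C:3](C#N)=[N+:6]=[N-:5].CC(C)N(C)[C:9]#[N:7]>>CC(C)N(C)[C:9]1=[N:7][N:5]=[N:6][C@@:3]1(C)C#N`.

The step drawn here, read from left to right, is a 1,3-dipolar cycloaddition of a diazo compound to a cyano group.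

Now I read the bonds off the drawing. C3-C9 is a new bond. N5-N7 is a new bond. Two bonds form, and the ring they close has five atoms: C3, N6, N5, N7, C9. C3-N6 drops to a single bond. C9-N7 is drawn triple on the left and double in the ring. N6-N5 is drawn double on both sides. C3 ends up with four partners: the methyl carbon, the cyano carbon, N6 and C9. The cyano group on C3 is drawn alike on both sides. That settles the drawing.

Now the path, and I fix my terms for it. Here the level is B3LYP-D3(BJ)/def2-SVP in the gas phase, energies are told in electronic energy and a barrier is measured from the complex of the two partners, save where something else is named. The bond orders are of Wiberg's kind, in the IAO basis.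

Where does the transition state lie? The transition state is reached at 40% of the stretch of the path in which the bonds change.

I look at C3-C9 and N5-N7 at that point. At 40% of the stretch of the path in which the bonds change, the electronic energy at B3LYP-D3(BJ)/def2-SVP in the gas phase is 28.7 kcal/mol above the complex of the two partners, with C3-C9 at 2.12 Å (bond order 0.37), N5-N7 at 2.11 Å (0.34).

How high is the barrier? In the calculation the climb comes out as a 28.7 kcal/mol barrier in electronic energy above the complex of the two partners at B3LYP-D3(BJ)/def2-SVP in the gas phase. The calculation also gives a 30.6 kcal/mol barrier in electronic energy above the complex of the two partners at ωB97M-V/def2-TZVP//B3LYP-D3(BJ)/def2-SVP in the gas phase.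

Is this transition state early or late? Early or late is judged here by the bond orders: on average the two forming bonds have come 35% of their way at the transition state (early under 40%, late over 60%), which makes it early; the place on the way, in per cent of the stretch, is a second measure.

I go on along the path and stay with C3-C9 and N5-N7. At 76% of the stretch of the path in which the bonds change, the electronic energy at B3LYP-D3(BJ)/def2-SVP in the gas phase is 12.7 kcal/mol above the complex of the two partners, with C3-C9 at 1.70 Å (bond order 0.82), N5-N7 at 1.77 Å (0.79).

At 76% of that stretch the path is not yet at its end: the energy there lies 21.5 kcal/mol above the minimum at the product end of the path. For the step as a whole, the calculation finds a -8.8 kcal/mol reaction energy in electronic energy between the minima at the two ends of the path at B3LYP-D3(BJ)/def2-SVP in the gas phase.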